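Bonds to settle, reading off `CC[C@:7]1(CC#N)[CH2:4][C:8](=O)[O:5]1>>CC[C:7](CC#N)=[O:5].O=[C:8]=[CH2:4]`: C4-C7 and O5-C8 have to break, and no bond forms between atoms that start out unbonded.

As drawn, from left to right, this step is a [2+2] cycloreversion of a beta-lactone to a ketene and a carbonyl compound.

One molecule in, two out. The reactant has one four-membered ring, running C7, C4, C8, O5 and back to C7. All four of these atoms have a bond that changes, so go through them one at a time. C7 is a quaternary carbon and the one stereocentre of the molecule: it carries an ethyl group and a cyanomethyl group, and inside the ring it is bonded to C4 and O5. C4 is a ring methylene with two hydrogens, bonded to C7 and C8. C8 is the carbonyl carbon of the lactone: it holds its exocyclic oxygen by a double bond, and its two ring bonds go to C4 and O5. O5 is the ring oxygen, bonded to C7 and C8. The ethyl and cyanomethyl groups have no bond that changes, and both stay on C7.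

C4-C7 and O5-C8 are opposite edges of the ring, so cutting both leaves two fragments of two ring atoms each: C7 with O5, and C4 with C8. Both breaks belong to the same step.

The fragment with C7 is `CC[C:7](=[O:5])CC#N`: C7-O5 rises to a double bond, giving a new ketone carbonyl flanked by the ethyl and cyanomethyl groups, and the stereocentre is lost. The fragment with C8 is `[CH2:4]=[C:8]=O`: C4-C8 rises to a double bond, so C8 bears two double bonds, one to C4 and one to its oxygen, and C4 is a methylene end.

Both barriers count from the reactant at its lowest located minimum, at B3LYP-D3(BJ)/def2-SVP, with geometries and harmonic frequencies of that level, as an ideal gas at 298.15 K and 1 atm; in this class one molecule passes through the saddle point. Added here are the changes in zero-point energy and thermal enthalpy and the entropy term, which is minus the temperature times the change in entropy. The barrier goes from 54.2 kcal/mol in electronic energy to 50.7 kcal/mol in free energy: by -3.5 kcal/mol. The entropy term alone comes to -0.9 kcal/mol: a single molecule keeps its translation and nearly all its rotation on the way to the saddle point. 166 reactions of the class are counted: their median correction is -3.4 kcal/mol, and four of five run from -4.2 kcal/mol to -2.7 kcal/mol; here it lies inside that range. Among these reactions a correction of -3.4 kcal/mol brought the electronic barrier to the one in free energy, within a margin of 0.8 kcal/mol, in at least four cases in five. For this reaction the median correction gives 50.8 kcal/mol, the computed barrier 50.7 kcal/mol: a gap of 0.1 kcal/mol, inside the margin.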